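Start with the ring of five atoms in which the bonds change, and keep your eye on it through this reaction: `C[C:1](C)=[S+:5][O-:2].COC(=O)[C:3](SC)=[CH2:7]>>COC(=O)[C@:3]1(SC)[C:1](C)(C)[S:5][O:2][CH2:7]1`. As drawn, from left to right, this step is a 1,3-dipolar cycloaddition of a sulfine (a thiocarbonyl oxide) to an alkene.

What can you read straight off the drawing? In the sulfine, C1 carries two methyl groups and is doubly bonded to S5; S5 bears a formal positive charge and is joined to O2, which bears a formal negative charge. In the alkene, C3 carries the ester group and a methylthio group and is doubly bonded to C7, a methylene end.

Now walk round the ring: C1, S5, O2, C7, C3 and back to C1. Two bonds form, C1-C3 and O2-C7. What happens to the rest? C1-S5 drops to a single bond, and C3-C7 drops to a single bond. S5-O2 is drawn single on both sides. The drawn product therefore holds a five-membered ring of three carbons, one sulfur and one oxygen, with the two methyl groups on C1 and the ester and methylthio groups on C3, and its drawing carries no formal charges.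

So you have three things to ask. Where along the stretch in which the bonds change does the transition state lie? How high is the barrier? And do C1-C3 and O2-C7 change together or one after the other?

Before we follow the path, you need the conventions. What follows is electronic energy at B3LYP-D3(BJ)/def2-SVP in the gas phase wherever nothing else is named, with each barrier counted from the complex of the two partners. Charges are IAO charges and bond orders are Wiberg bond orders in the IAO basis.

Now put your finger on the two new contacts, the carbon-carbon one and the carbon-oxygen one, and look at their lengths and bond orders. At 27% of the stretch of the path in which the bonds change the electronic energy at B3LYP-D3(BJ)/def2-SVP in the gas phase is 14.1 kcal/mol above the complex of the two partners, with C1-C3 at 2.77 Å (bond order 0.10), O2-C7 at 2.00 Å (0.32).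

Go on from there to the saddle point itself. Where does it stand? The transition state comes at 39% of the stretch of the path in which the bonds change, and judged by how far the bond changes have come, the transition state is early.

How high is it? The calculation has a 17.2 kcal/mol barrier in electronic energy above the complex of the two partners at B3LYP-D3(BJ)/def2-SVP in the gas phase. Right beside that stands a 25.9 kcal/mol barrier in electronic energy above the complex of the two partners at ωB97M-V/def2-TZVP//B3LYP-D3(BJ)/def2-SVP in the gas phase.

Next, set the two new bonds against each other. Do they change together or one after the other? Along the path C1-C3 lags behind O2-C7. Where does each reach the midpoint of its change? O2-C7 reaches half of its change at 36% of the stretch of the path in which the bonds change, and C1-C3 reaches half of its change at 64% of that stretch. How many stages does the path show? The path has a single stage.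

Now move on to a point near the close of the stretch, and read the same two contacts again. At 97% of the stretch of the path in which the bonds change the electronic energy at B3LYP-D3(BJ)/def2-SVP in the gas phase is 10.8 kcal/mol below the complex of the two partners, with C1-C3 at 1.72 Å (bond order 0.87), O2-C7 at 1.43 Å (0.95). At 97% of that stretch the path is not yet at its end: the energy there lies 11.2 kcal/mol above the minimum at the product end of the path. The path as a whole comes out with a reaction energy of -22.0 kcal/mol in electronic energy between the minima at the two ends of the path at B3LYP-D3(BJ)/def2-SVP in the gas phase. The def2-SVP basis is too small for the bonds of oxidised sulfur. This step's reaction energy is better taken from ωB97M-V/def2-TZVP, which on the same geometries gives -17.7 kcal/mol.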